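Student: In `C=[CH:4][N:6](N)/[C:9](N)=[N:5]/C>>C=[CH:4][N:5](C)/[C:9](N)=[N:6]/N`, which bonds actually change, and what does it cost?

Tutor: Read the drawn structures before anything else. In the reactant `C=[CH:4][N:6](N)/[C:9](N)=[N:5]/C`, C4 is the inner carbon of a vinyl group, and it is bonded to N6. N6 also carries an amino group and is singly bonded to C9. C9 bears an amino group of its own and is doubly bonded to N5, which carries a methyl group. In the product `C=[CH:4][N:5](C)/[C:9](N)=[N:6]/N`, the vinyl group sits on N5, beside the methyl group, and N6 keeps its amino group.

Set the two drawings side by side. C4-N5 forms. N6-C4 breaks. N6-C9 rises to a double bond, and C9-N5 drops to a single bond. The four reacting atoms C4, N5, C9 and N6 close a ring of four atoms at the saddle point, with the vinyl carbon held between the two nitrogens.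

That leaves open questions. How close is C4 to each nitrogen at the saddle point? How far has each bond come? Which side does the saddle point look like?

On the distances, the calculation gives this result: C4-N5 at the transition state, 1.68 Å, and N6-C4, 1.71 Å, are about the same.

For the bonding we need a definition: by bond order is meant the Wiberg bond order in the IAO basis, by charge the IAO charge, at B3LYP-D3(BJ)/def2-SVP on the data set's geometries. The calculation then gives a C4-N5 bond order of 0.66 at the transition state and an N6-C4 bond order of 0.63. On how far each has come: C4-N5 has made 58% of its change in bond order, and N6-C4 has made 44% of its change in bond order. What about the two bonds from C9 that close the ring? There the calculation gives an N6-C9 bond order of 1.25 and a C9-N5 bond order of 1.39. Does charge build up on the three atoms that exchange partners? The calculation finds 0.05 e on C4, -0.21 e on N6 and -0.22 e on N5. As for which side the saddle point looks like, the transition state is central.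

Only now the energies, and a convention comes before them: unless something else is named, an energy here is an electronic energy at B3LYP-D3/TZVP in the gas phase, and a barrier is counted from the reactant as the data set optimised it on its own. The energies are the RGD1 data set's own, at B3LYP-D3/TZVP; the set assigned the saddle point to this reaction with a trained classifier and reports no path followed from it at a DFT level; bond orders and charges are ours, at B3LYP-D3(BJ)/def2-SVP on the data set's geometries.

How high is the climb? The calculation gives a 54.2 kcal/mol barrier in electronic energy at B3LYP-D3/TZVP in the gas phase (above the reactant as the data set optimised it on its own). How do the two sides compare? The calculation gives a reaction energy of 0.0 kcal/mol in electronic energy at B3LYP-D3/TZVP in the gas phase (between the molecules of the two sides, each as the data set optimised it on its own). And for the way back, the calculation gives a reverse barrier of 54.2 kcal/mol in electronic energy at B3LYP-D3/TZVP in the gas phase (above the product as the data set optimised it on its own).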